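What happens between the two sides of `c1ccc(-c2cc[c:5]([N+:2]#[C-:8])cc2)cc1>>c1ccc(-c2cc[c:5]([C:8]#[N:2])cc2)cc1`, and how high is the barrier?

C5-C8 is the bond to be made and C5-N2 is the bond to be broken. As drawn, from left to right, this step is a rearrangement of an isocyanide to a nitrile.

Start with the left-hand side, `[C-:8]#[N+:2][c:5]1ccc(-c2ccccc2)cc1`. It is a biphenyl: two six-membered carbon rings joined by a single carbon-carbon bond. One ring is an unsubstituted phenyl group with five hydrogens. The other ring bears four hydrogens and two substituents, para to each other: the phenyl group and the isocyano group. C5 is the ring carbon that holds the isocyano group. Its two ring neighbours each carry a hydrogen, and C5 itself carries none. The group is attached to the ring through its nitrogen: N2 is bonded to C5 and, by a triple bond, to C8. As drawn, N2 carries a formal positive charge and C8 a formal negative charge. C8 is the terminal atom of the molecule, bonded to N2 alone.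

Now count the atoms. Each side has thirteen carbons, one nitrogen and nine hydrogens, with one molecule on the left and one on the right, and the two are isomers. The biphenyl frame has no bond on the list of changes. The triple bond between N2 and C8 stands on both sides of the arrow.

The right-hand side, `[N:2]#[C:8][c:5]1ccc(-c2ccccc2)cc1`, has one new bond, C5-C8. C5 bears C8 where it bore N2, C8 bears C5 and N2, N2 is terminal, and the formal charges are gone: the ring holds a cyano group, para to the phenyl group.

B3LYP-D3(BJ)/def2-SVP for energies, geometries and harmonic frequencies alike, an ideal gas at 298.15 K and 1 atm; in this class one molecule passes through the saddle point, and barriers count from the reactant at its lowest located minimum. The Gibbs free energy of activation is the electronic barrier plus the changes in zero-point energy and thermal enthalpy, plus the entropy term, which is minus the temperature times the change in entropy. This reaction's barrier: 42.0 kcal/mol in electronic energy, 40.1 kcal/mol in free energy; the correction is -1.9 kcal/mol. The entropy term alone comes to -0.1 kcal/mol: a single molecule keeps its translation and nearly all its rotation on the way to the saddle point. In the 192 reactions counted for this class the median correction is -1.5 kcal/mol, four in five from -1.9 kcal/mol to -1.3 kcal/mol; here it lies at the lower end of that range. Among these reactions a correction of -1.5 kcal/mol brought the electronic barrier to the one in free energy, within a margin of 0.4 kcal/mol, in at least four cases in five. What the median correction gives here, 40.5 kcal/mol, misses the computed 40.1 kcal/mol by 0.4 kcal/mol: inside the margin.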